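I start with the drawing, at the atoms that will react: `Fc1ccc([N:7]=[N+:6]=[N-:5])cc1.c1ccc([N:9]=[C:4]=[S:3])cc1>>Fc1ccc(-[n:7]2[n:6][n:5]/[c:4](=[N:9]\c3ccccc3)[s:3]2)cc1`. On the left, N7 carries a phenyl ring with fluorine opposite to N7, and it heads the chain N7, N6, N5. On the right, C4 sits between S3 and N9, and N9 carries a plain phenyl ring. In the product, N7 is bonded to S3 and N5 to C4. I read two new bonds: N7-S3 forms and N5-C4 forms. S3-C4 drops to a single bond. The product holds a five-membered ring of S3, C4, N5, N6 and N7, and N9 stands outside that ring, double-bonded to C4. As drawn, from left to right, this step is a 1,3-dipolar cycloaddition of an organic azide to an isothiocyanate. This way round at the carbon-sulfur double bond is computed here as a rival to the others; whether partners of these two kinds take it in an experiment is not said here.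

Now I fix the structures. The saddle point and the minima on both sides were optimised at B3LYP-D3(BJ)/def2-SVP in gas phase. Every other level here is a single point on those same structures. My questions are plain. How high is the barrier to this ring? How far does that number differ from level to level, with the structures left alone? And what becomes of the reaction energy? The level is B3LYP-D3(BJ)/def2-SVP in the gas phase and the energies are given in electronic energy, unless something else is named; a barrier is counted from the separated molecules.

I take the shifts before the barriers, one name at a time. To begin, in electronic energy in the gas phase, the change from B3LYP-D3(BJ)/def2-SVP to B3LYP/6-31G(d)//B3LYP-D3(BJ)/def2-SVP raises the barrier, counted from the separated molecules, by 5.0 kcal/mol. I move to the next functional: in electronic energy in the gas phase, the change from B3LYP-D3(BJ)/def2-SVP to M06-2X/def2-TZVP//B3LYP-D3(BJ)/def2-SVP raises the barrier, counted from the separated molecules, by 10.3 kcal/mol. Then comes a third functional, and in electronic energy in the gas phase, the change from B3LYP-D3(BJ)/def2-SVP to ωB97X-D/6-311+G(d,p)//B3LYP-D3(BJ)/def2-SVP raises the barrier, counted from the separated molecules, by 6.7 kcal/mol. I keep that functional and change the basis set. Here, in electronic energy in the gas phase, the change from B3LYP-D3(BJ)/def2-SVP to ωB97X-D/def2-SVP//B3LYP-D3(BJ)/def2-SVP raises the barrier, counted from the separated molecules, by 6.4 kcal/mol.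

Now the barriers themselves, in the same order. Keeping the structures of the saddle point and of the minima on both sides as B3LYP-D3(BJ)/def2-SVP gave them, the barrier in electronic energy above the separated molecules in the gas phase is 30.0 kcal/mol at B3LYP-D3(BJ)/def2-SVP, 35.0 kcal/mol at B3LYP/6-31G(d), 40.3 kcal/mol at M06-2X/def2-TZVP, 36.7 kcal/mol at ωB97X-D/6-311+G(d,p) and 36.4 kcal/mol at ωB97X-D/def2-SVP.

I go through the names once more for the reaction energy, the other number I asked about. I begin where the structures were optimised, with a reaction energy of -1.2 kcal/mol in electronic energy between the separate, relaxed molecules of the two sides at B3LYP-D3(BJ)/def2-SVP in the gas phase. Next I write down a reaction energy of 4.8 kcal/mol in electronic energy between the separate, relaxed molecules of the two sides at B3LYP/6-31G(d)//B3LYP-D3(BJ)/def2-SVP in the gas phase. Then I note a reaction energy of 0.2 kcal/mol in electronic energy between the separate, relaxed molecules of the two sides at M06-2X/def2-TZVP//B3LYP-D3(BJ)/def2-SVP in the gas phase. After that stands a reaction energy of -0.1 kcal/mol in electronic energy between the separate, relaxed molecules of the two sides at ωB97X-D/6-311+G(d,p)//B3LYP-D3(BJ)/def2-SVP in the gas phase. The final name brings a reaction energy of -2.3 kcal/mol in electronic energy between the separate, relaxed molecules of the two sides at ωB97X-D/def2-SVP//B3LYP-D3(BJ)/def2-SVP in the gas phase.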